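`CN(C)C(=O)[N-:7]/[N+:4](C)=[N:1]/C.FC(F)(F)[C:8]#[CH:9]`

Begin with the ring of five atoms at the saddle point, where the bonds of this step change: N1, N4, N7, C9 and C8. To see where those atoms come from, write the reaction down: `CN(C)C(=O)[N-:7]/[N+:4](C)=[N:1]/C.FC(F)(F)[C:8]#[CH:9]>>CN(C)C(=O)[N:7]1[N:4](C)[N:1](C)[C:8](C(F)(F)F)=[CH:9]1`. What do you have on the left? Two partners. One is `C/[N:1]=[N+:4](\C)[N-:7]C(=O)N(C)C`, a chain of three nitrogens. Read along it: N1 carries a methyl group and a double bond to N4; N4 carries the second methyl group and the formal positive charge; N7 carries the formal negative charge and the dimethylamide group. The other partner is `[CH:9]#[C:8]C(F)(F)F`, with a triple bond between two carbons: C8 bears the trifluoromethyl group and C9 bears the hydrogen.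

What do you have on the right? The product is `CN(C)C(=O)[N:7]1[CH:9]=[C:8](C(F)(F)F)[N:1](C)[N:4]1C`, a five-membered ring of three nitrogens and two carbons. Walk around it: N7 is bonded to N4, N4 to N1, N1 to C8, C8 to C9, and C9 to N7. Each group stays on its atom: a methyl group on N1, a methyl group on N4, the dimethylamide group on N7, the trifluoromethyl group on C8 and the hydrogen on C9.

Which bonds must change to get you from left to right? N1-C8 forms, joining one end of the nitrogen chain to the carbon with the trifluoromethyl group. N7-C9 forms at the other end of the chain, joining the nitrogen with the dimethylamide group to the carbon with the hydrogen. N1-N4 drops to a single bond. C8-C9 drops from a triple to a double bond, and that double bond lies inside the ring. What about the formal charges on N4 and N7? The product as drawn carries none, and each of its three ring nitrogens has three single bonds.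

How high is the barrier to this ring? Each number in a solvent rests on single points at the gas-phase geometries, in electronic energy at B3LYP-D3(BJ)/def2-SVP, and is set against the gas phase; the barrier is counted from the complex of the two partners; up to 0.5 kcal/mol counts as about the same. For this addition the calculation finds a barrier of 11.7 kcal/mol in the gas phase. For acetonitrile, the conductor-like model raises the barrier by 1.0 kcal/mol; SMD raises it by 0.3 kcal/mol: the second counts as about the same as in the gas phase. For toluene, the conductor-like model raises the barrier by 0.6 kcal/mol; SMD lowers it by 0.6 kcal/mol. In the conductor-like model the barrier comes out about the same in acetonitrile and in toluene: 0.4 kcal/mol apart. By charge is meant the IAO charge. The labelled atoms are the three chain nitrogens N1, N4 and N7 and the two triple-bonded carbons C8 and C9: at them N1-C8 and N7-C9 form, N1-N4 drops to a single bond and C8-C9 drops to a double bond. Signs aside, the labelled atoms bear 0.18 e less charge at the transition state than at the reactant end of the path. Take 100 steps computed alike whose labelled atoms bear over 0.10 e less charge, signs aside, at the transition state: acetonitrile in the conductor-like model lowers the barrier in 31 of them, leaves it about the same in 35 and raises it in 34; this step is among the 34 with the higher barrier; in SMD acetonitrile leaves this step's barrier about the same.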